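Do the two new ring bonds of this product close in step, or does one run ahead of the other?

The reaction as drawn: `O=[C:7]=[C:2](F)F.FC(F)(F)[C:8]#[C:4]C1CCC1>>O=[C:7]1[C:2](F)(F)[C:8](C(F)(F)F)=[C:4]1C1CCC1`

As drawn, from left to right, this step is a [2+2] cycloaddition of a ketene with an alkyne to a cyclobutenone.

Partner A is `O=[C:7]=[C:2](F)F`, which bears C2 and C7, and partner B is `FC(F)(F)[C:8]#[C:4]C1CCC1`, which bears C4 and C8.

Note to self, reading the labels: C7 is the carbonyl carbon, double-bonded to oxygen and to C2, and C2 carries two fluorines. C8 carries the trifluoromethyl group and C4 the cyclobutyl ring. Each end of the triple bond has a different group on it, and the new ring pairs the difluoro carbon with the trifluoromethyl end and the carbonyl carbon with the cyclobutyl end. Two bonds form, C2-C8 and C7-C4. C2-C7 drops to a single bond and C4-C8 drops to a double bond. The cyclobutyl ring stays untouched.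

So, what to check: how long are the new bonds at the saddle point, which one moves sooner, and does the path stop anywhere on the way?

The optimised saddle point has C2-C8 at 2.69 Å and C7-C4 at 1.90 Å at the transition state. The closed ring has C2-C8 measuring 1.52 Å at the product end of the path and C7-C4 measuring 1.51 Å. For the bookkeeping, the charges are IAO charges and the bond orders are of Wiberg's kind, in the IAO basis, at B3LYP-D3(BJ)/def2-SVP. Along the path C7-C4 changes before C2-C8. How far has each new bond come? C7-C4 has covered 38% of the way to its product bond order at the transition state, while C2-C8 has covered 11% of the way to its product bond order. The two old bonds at that point show a bond order of 1.42 for C2-C7 and a bond order of 2.33 for C4-C8.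

Where does this point lie between the two ends? The transition state is early. Is there an intermediate on the way? The path runs in one stage.

Now the height. Unless the sentence names something else, read every energy as electronic energy at ωB97M-V/def2-TZVP on geometries from B3LYP-D3(BJ)/def2-SVP in the gas phase and every barrier as measured from the complex of the two partners. The climb comes out as a 14.0 kcal/mol barrier above the complex of the two partners, in electronic energy at ωB97M-V/def2-TZVP//B3LYP-D3(BJ)/def2-SVP in the gas phase.

What does it cost to bend each partner into shape, and what comes back? The 16.3 kcal/mol of electronic energy to distort partner A, the 3.8 kcal/mol of electronic energy to distort partner B and the electronic interaction energy of -14.8 kcal/mol between them add up to the barrier of 5.3 kcal/mol in electronic energy above the separated molecules at B3LYP-D3(BJ)/def2-SVP in the gas phase.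

Which partner hands over electrons, and which orbital pair has the narrower gap? Partner B has given up 0.18 e of charge at the transition state, and partner A has taken up 0.18 e of charge at the transition state. The gap from the HOMO of partner A to the LUMO of partner B at B3LYP-D3(BJ)/def2-SVP, 6.5 eV, is larger than the gap from the HOMO of partner B to the LUMO of partner A at B3LYP-D3(BJ)/def2-SVP, 5.2 eV.

Where does the step end? The path closes with a reaction energy of -70.3 kcal/mol between the minima at the two ends of the path, in electronic energy at ωB97M-V/def2-TZVP//B3LYP-D3(BJ)/def2-SVP in the gas phase.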